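The reaction `COc1cc[c:2]([O:6]/[C:9](C(F)(F)F)=[N:5]/C)cc1>>COc1cc[c:2]([N:5](C)[C:9](C(F)(F)F)=[O:6])cc1` requires one bond to be made, C2-N5, and one bond to be broken, C2-O6. As drawn, from left to right, this step is a Chapman rearrangement. The reactant and the product are isomers: no atom is gained or lost. The reactant is an aryl imidate. Its six-membered benzene ring carries two substituents para to each other, a methoxy group and the oxygen O6, which stands on the ring carbon C2. The remaining four ring positions carry hydrogen atoms. O6 is a bridging atom with two single bonds, one to C2 and one to C9. C9 has three neighbours: O6, N5 and the carbon of a trifluoromethyl group. The bond from C9 to N5 is drawn double, and N5 also bears a methyl group. The reacting atoms thus form the open chain C2, O6, C9, N5, whose two ends are unbonded in the reactant. Two other bonds of this chain change their order: O6-C9 rises to a double bond, and C9-N5 drops to a single bond. The product is a tertiary trifluoroacetamide. Its new bond joins the ring carbon C2 to N5, which now bears three carbon substituents: C2, C9 and the methyl group. O6 is now a carbonyl oxygen, bonded to C9 alone. On geometries from B3LYP-D3(BJ)/def2-SVP throughout: electronic energies in the gas phase, with barriers from the reactant at its lowest located minimum. This step's barrier reads 45.8 kcal/mol at B3LYP-D3(BJ)/def2-SVP and 46.0 kcal/mol at ωB97M-V/def2-TZVP, a move by +0.2 kcal/mol. Over 102 steps of the class, computed alike, that change has a median of +0.3 kcal/mol; its middle eight tenths run from -0.8 kcal/mol to +1.2 kcal/mol: this step lies inside that span. The class's median move, +0.3 kcal/mol, is small: what counts on a next step of this class computed alike is the allowance: the barrier at B3LYP-D3(BJ)/def2-SVP with the median added came within 1.1 kcal/mol of the barrier at ωB97M-V/def2-TZVP in eight of ten or more of these steps. For this step too the sum came within the allowance: 46.1 kcal/mol, 0.1 kcal/mol from its barrier at ωB97M-V/def2-TZVP.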